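The forecaster saw only the drawn structures, the bonds that change, and the question asked; no computed length, bond order or energy was available to it. The reactant `C[c:3]1[nH:7][nH:8][c:6]1C` is a four-membered ring made of C3, C6, N8 and N7, with a methyl group on each carbon and a hydrogen on each nitrogen. The product `[H]/[N:7]=[C:3](C)\[C:6](C)=[N:8]/[H]` is an open chain built from the same atoms. Between the two drawings N8-N7 breaks, C6-N8 and C3-N7 each rise to a double bond, and C6-C3 drops to a single bond.

The forecaster reasoned that the bond to be broken joins two nitrogen atoms that each carry a lone pair. It reasoned that repulsion between these neighbouring lone pairs should leave this single bond weaker than the carbon-carbon bond broken in the analogous hydrocarbon ring opening. The forecaster expected the opening of the small ring and the conjugated diimine of the product to release much energy. The transition state should therefore look more like the reactant than like the product, with the nitrogen-nitrogen bond expected to be only partly stretched. The forecaster thought that the methyl groups would change nothing essential. For the barrier the forecaster assumed the hydrocarbon ring opening as its reference, and it reasoned that the weak bond and the greater release of energy should place the value below that reference. For the breaking bond it expected a clear lengthening over a normal single bond.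

The RGD1 data set reports no path followed from this saddle point at a DFT level; it assigned the saddle point to this reaction with a trained classifier. The saddle point and the energies are the set's: electronic energies at B3LYP-D3/TZVP in the gas phase, each side as the set optimised it. Ours, at B3LYP-D3(BJ)/def2-SVP on the set's geometries, are the bond orders (Wiberg, IAO basis) and the IAO charges. The direction told here is the opposite of the one that the set lists, and the barrier at the set's level is counted from the set's own energies of the saddle point and of the side told here as the reactant.

At the saddle point the reacting atoms form a ring of four atoms, and the breaking bond is the natural place to look. The optimised structure has an N8-N7 distance of 2.02 Å at the transition state. On this distance: the forecast of 1.95 Å for N8-N7 is 0.07 Å shorter than the calculated value and counts as a hit. The electron count of the same bond appears as a bond order of 0.72 for N8-N7. The two carbon-nitrogen bonds show a bond order of 1.26 for C6-N8 and a bond order of 1.26 for C3-N7, while the carbon-carbon bond between them keeps a bond order of 1.57 for C6-C3. Expressed as a share, N8-N7 stands at 30% of its change in bond order. The blind forecast that the transition state would be early holds: this is an early transition state.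

The energies come next. The calculation finds a -41.5 kcal/mol reaction energy for the ring opening. The back reaction faces a 72.6 kcal/mol reverse barrier above the product. For the opening itself the saddle point stands for a barrier above the reactant that comes to 31.1 kcal/mol. As for that height, the blind forecast of 26.0 kcal/mol for the barrier lies 5.1 kcal/mol under the calculated value.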